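Student: How far is the barrier of this step corrected, and what margin do I keep on a further step of its kind?

Tutor: Start with the drawing, `C[C:1](=O)[OH:6].N[CH:5](N)O>>C[C:1](=O)[C:5](N)(N)O.[OH2:6]`. Acetic acid brings C1, a carbonyl carbon that carries a methyl group, a doubly bonded oxygen and the hydroxyl oxygen O6. Its partner brings C5, a single carbon that carries two amino groups, a hydroxyl group and one hydrogen, H5. A carbon-carbon bond forms, a hydrogen-oxygen bond forms, a carbon-hydrogen bond breaks and a carbon-oxygen bond breaks: this pattern the step shares with the other members of its class, steps that start from two molecules, all from a public data set, all recomputed at one level. In the steps of one class the same bonds change and the same ones share an atom; the members have at most 10 non-hydrogen atoms.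

In this step the new carbon-carbon bond is C1-C5, and it joins the carbonyl carbon of the acid to the carbon of the partner. The carbon-hydrogen bond that breaks is C5-H5. The carbon-oxygen bond that breaks is C1-O6, the link between the acid carbon and its hydroxyl oxygen. H5-O6 forms, and O6, which keeps its own hydrogen, leaves as water. At the saddle point the reacting atoms C1, C5, H5 and O6 form a ring of four atoms. The new organic product is a ketone: C1 now bears the methyl group, the carbonyl oxygen and C5, and C5 bears C1, the two amino groups and the hydroxyl group.

Both barriers count from the separated molecules, at B3LYP-D3(BJ)/def2-SVP in the gas phase, with geometries and harmonic frequencies of that level; in this class two molecules meet at the saddle point. At absolute zero the vibrations still hold energy, the zero-point energy; its change up to the saddle point corrects the electronic barrier. This step has an electronic barrier of 73.4 kcal/mol; with zero-point energy it stands at 69.8 kcal/mol: a correction of -3.6 kcal/mol. Over 71 counted steps of the class: a median correction of -3.0 kcal/mol, -4.0 kcal/mol to -2.1 kcal/mol for four in five; this step's correction lies inside that range. The rule to carry over: electronic barrier less 3.0 kcal/mol gives the barrier with zero-point energy, within 1.0 kcal/mol for at least four in five counted steps. Here: 70.4 kcal/mol with the median correction, 69.8 kcal/mol by the calculation: 0.6 kcal/mol apart, inside the margin.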